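Start with what the reacting atoms carry in `CC(C)[C:2]#[N+:1][N-:8][C:6](c1ccccc1)=[O:5]>>CC(C)[c:2]1[n:1][n:8][c:6](-c2ccccc2)[o:5]1`: C2 bears an isopropyl group, joined through a carbon with two methyl groups and one hydrogen, and C6 bears a phenyl group, joined through one of its ring carbons. As drawn, from left to right, this step is a ring closure of an N-acyl nitrile imine to a 1,3,4-oxadiazole.

What does the reactant look like, atom by atom? Read `CC(C)[C:2]#[N+:1][N-:8][C:6](=[O:5])c1ccccc1` from the left and you walk along one open chain: the isopropyl group, then C2, N1, N8, C6, and O5 at the other end. C2 and N1 share a triple bond. N1 carries a formal positive charge and N8 a formal negative charge. The two nitrogens bear no group of their own: each is bonded only to its neighbours in the chain. C6 holds three neighbours, namely N8, the phenyl group and O5, and O5 is joined to it by a double bond. So you have a triple bond at one end of the chain and a carbon-oxygen double bond at the other.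

What has to change to reach `CC(C)[c:2]1[n:1][n:8][c:6](-c2ccccc2)[o:5]1`? Count the atoms of that molecule's new ring and you find five. It runs C2, N1, N8, C6, O5 and back to C2, so the two ends of the chain have met. C2-O5 forms, and it is the one new bond of this step. As drawn, no bond breaks and no atom leaves: the product holds the same atoms as the reactant. The other bonds only change their order. Write the ring with localised bonds and C6-O5 drops to a single bond, N8-C6 rises to a double bond, and C2-N1 goes from a triple bond to a double bond. The formal charges on N1 and N8 are gone in the product. The isopropyl group stays on C2 and the phenyl group stays on C6, both outside the ring, and O5 now stands between those two carbons.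

Now you have one question for the path: how far has C2-O5 come at the saddle point?

A bond's progress is the share made of its change in Wiberg bond order from end to end of the path; the energies, electronic, in the gas phase, at B3LYP-D3(BJ)/def2-SVP, count from the minimum at the reactant end of the path. This step's barrier is 6.1 kcal/mol and its reaction energy -32.3 kcal/mol. The saddle point in numbers: C2-O5 2.33 Å (bond order 0.20). At the saddle point the forming bond has come 15% of its way; its class, 44 steps computed alike, has a median of 16%, with eight of ten from 16% to 17%: this step lies at the lower edge of that span, within a point of its end. Up to a reaction energy of -31.9 kcal/mol, their median, these steps make up the more downhill half, with saddle points at a median of 16%; the other half at 17%: within a point of each other: in this class the two halves do not part; this step is of the more downhill half. Three classes, computed alike and ordered by their median reaction energies, each with that median and, behind it, the median of how far the bonds have come at its saddle points: this step's own class, 44 steps: -31.9 kcal/mol, 16%; 68 steps of the kind a [2+2] cycloaddition of two ketenes to a cyclobutane-1,3-dione: -27.8 kcal/mol, 39%; 215 steps of the kind a loss of dinitrogen from a 2,5-disubstituted tetrazole to a nitrile imine: +18.9 kcal/mol, 68%. Within one point of the median of this step's class: there lie eight of ten or more of its steps, and so much a next step of the class has to allow for. This step's reaction energy is better taken from ωB97M-V/def2-TZVP, which on the same geometries gives -39.9 kcal/mol. At ωB97M-V/def2-TZVP the median reaction energy for this step's class would be about -41 kcal/mol in place of -31.9 kcal/mol.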